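In `COC[CH:5]=[CH2:8]` the double bond joins C5 and C8: C8 is a methylene end with two hydrogens, and C5 carries one hydrogen and a methoxymethyl group, whose ether oxygen stands one carbon away from C5. In `C[C:1](=[O:3])[O:9][OH:4]` C1 is a carbonyl carbon with a methyl group, a double bond to O3 and a single bond to O9. O9 is bonded to O4, and O4 holds H4, which gives the molecule a peroxide link with a hydroxyl end. The reaction as drawn is `COC[CH:5]=[CH2:8].C[C:1](=[O:3])[O:9][OH:4]>>COC[C@H:5]1[CH2:8][O:4]1.C[C:1]([OH:3])=[O:9]`. Reading across the arrow, O4 ends bonded to both C5 and C8, and this is the atom handed over. The product `COC[C@H:5]1[CH2:8][O:4]1` holds a three-membered ring of two carbons and one oxygen. For O4 to arrive there, C8-O4 and C5-O4 form, O4-O9 breaks and O4-H4 breaks. C8-C5 drops to a single bond. H4 ends on O3, where H4-O3 forms. At the other end of the peracid, C1-O3 drops to a single bond and O9-C1 rises to a double bond. The two oxygens on C1 in `C[C:1](=[O:9])[OH:3]` have thus traded roles: O3, once the carbonyl oxygen, is now the hydroxyl oxygen, and O9, once a peroxide oxygen, is now the carbonyl oxygen. Three bonds form, two break and three change order in the same step, and the ether group and both methyl groups stay untouched. How high is the saddle point of this oxygen transfer? Each number in a solvent rests on single points at the gas-phase geometries, in electronic energy at B3LYP-D3(BJ)/def2-SVP, and is set against the gas phase; the barrier is counted from the complex of the two partners; up to 0.5 kcal/mol counts as about the same. For the transfer of O4 the calculation gives a barrier of 18.1 kcal/mol in the gas phase. C1 keeps its methyl group on both sides of the arrow. In the conductor-like model acetonitrile lowers the barrier by 2.3 kcal/mol and toluene lowers it by 1.2 kcal/mol. The ether oxygen of the methoxymethyl group takes part in none of these bond changes. In SMD acetonitrile lowers the barrier by 1.4 kcal/mol and toluene lowers it by 0.7 kcal/mol. C5 keeps its methoxymethyl group on both sides of the arrow. The two continuum models part most for acetonitrile: SMD gives a barrier 0.9 kcal/mol higher than the conductor-like model. H4 is the one hydrogen that changes the atom it is bonded to. Charges are IAO charges. The named atoms are C5 and C8 of the double bond, the peroxide oxygens O4 and O9, the carbonyl carbon C1, the carbonyl oxygen O3 and the hydrogen H4; at them C8-O4, C5-O4 and H4-O3 form, O4-H4 and O4-O9 break, O9-C1 rises to a double bond, and C8-C5 and C1-O3 each drop to a single bond. At the transition state the named atoms bear about as much charge, signs aside, as at the reactant end of the path. Take 100 steps computed alike whose named atoms bear about as much charge, signs aside, at the transition state: acetonitrile in the conductor-like model lowers the barrier in 54 of them, leaves it about the same in 33 and raises it in 13; this step is among the 54 with the lower barrier; in SMD acetonitrile lowers this step's barrier.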